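Mix one ketene, `CC(=C=O)C(C)C`, with one aldehyde, butanal, `CCCC=O`, and two lactones are on offer from the same pair of starting molecules: a trans lactone and a cis lactone. With the reacting atoms numbered, the trans lactone path is `CC(C)[C:6](C)=[C:1]=O.CCC[CH:2]=[O:5]>>CCC[C@@H:2]1[C@@:6](C)(C(C)C)[C:1](=O)[O:5]1` and the cis lactone path is `CC(C)[C:6](C)=[C:1]=O.CCC[CH:2]=[O:5]>>CCC[C@H:2]1[C@@:6](C)(C(C)C)[C:1](=O)[O:5]1`.

I start by reading the atoms. C1 is the ketene carbon that carries the oxygen, and C6 is its neighbour, which bears a methyl group and an isopropyl group. C2 is the aldehyde carbon, which bears the propyl chain and one hydrogen, and O5 is the aldehyde oxygen.

Drawing the arrows gives the same list on both paths. C6-C2 forms, and C1-O5 forms. C6-C1 drops to a single bond, and C2-O5 drops to a single bond. No atom leaves, and no hydrogen moves: everything in the two molecules ends up in the lactone. The ketene's own oxygen stays on as the carbonyl oxygen of the product. Each product, drawn out, is a four-membered lactone ring.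

Neither starting molecule has a ring or a stereocentre. Each product has one ring and two stereocentres, C2 and C6. The trans lactone is `CCC[C@H:2]1[O:5][C:1](=O)[C@:6]1(C)C(C)C` and the cis lactone is `CCC[C@@H:2]1[O:5][C:1](=O)[C@:6]1(C)C(C)C`. Comparing the two drawings, C2, the ring carbon with the propyl chain, has the opposite configuration, while C6 is drawn the same. Each path is computed as one reaction step, with one transition state between the molecules and the lactone.

With the same bonds on both sides, the fork goes by name alone, and that leaves a chemist with plain questions. How long are the two new bonds at each transition state? How high is each barrier? Which path has the smaller one, and by how much? Where do the two transition states part company?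

Start with the trans lactone. The computed structure has C6-C2 at 2.33 Å and C1-O5 at 1.84 Å at the transition state of the trans lactone path. Turn to the cis lactone, and the optimised geometry shows C6-C2 at 2.36 Å and C1-O5 at 1.80 Å at the transition state of the cis lactone path.

Bond orders are the next thing to reach for: the bond orders are of Wiberg's kind, in the IAO basis, at B3LYP-D3(BJ)/def2-SVP. How far have the two paths come by this point? The transition state is early in both paths, and the two paths are about the same in the mean share of their change in bond order that the two forming bonds have made and the synchronicity, all at the transition state.

Now the height of the two barriers. Unless something else is named, an energy here is an electronic energy at ωB97M-V/def2-TZVP on geometries from B3LYP-D3(BJ)/def2-SVP in the gas phase, and a barrier is counted from the separated molecules. For the two saddle points, the calculation shows that from the cis lactone path to the trans lactone path the barrier in electronic energy above the separated molecules at ωB97M-V/def2-TZVP//B3LYP-D3(BJ)/def2-SVP in the gas phase goes down by 1.3 kcal/mol, from 26.2 kcal/mol to 24.9 kcal/mol. With both barriers named, the trans lactone path is favoured over the cis lactone path, of the paths computed.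

Where do the two structures part company? Across the two paths, C1-O5 at the transition state of the trans lactone path, 1.84 Å, is longer than that bond at the transition state of the cis lactone path, 1.80 Å.

And what of the products themselves, two lactones reached through the same bond changes and drawn apart at one centre? The reaction energy in electronic energy between the separate, relaxed molecules of the two sides at ωB97M-V/def2-TZVP//B3LYP-D3(BJ)/def2-SVP in the gas phase on the cis lactone path, -34.8 kcal/mol, is higher than that on the trans lactone path, -36.0 kcal/mol.

One last pair of barriers comes from the method used for the geometries, and the reader can lay them beside the figures already given. First comes a barrier of 21.4 kcal/mol in electronic energy above the separated molecules at B3LYP-D3(BJ)/def2-SVP in the gas phase on the trans lactone path. Then comes a barrier of 22.4 kcal/mol in electronic energy above the separated molecules at B3LYP-D3(BJ)/def2-SVP in the gas phase on the cis lactone path.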